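Here is the step as drawn: `FC(F)[C:3](C(F)F)=[S:8].C[C:2](=[O:10])[O:6][OH:7]>>FC(F)[C:3](C(F)F)=[S:8]=[O:7].C[C:2]([OH:10])=[O:6]`.

I start with the bonds. S8-O7 forms and H7-O10 forms. O7-H7 breaks and O7-O6 breaks. That makes two bonds made and two broken. O7 leaves the peracid and ends up on S8. H7 moves from O7 to O10, within the same molecule. O6-C2 rises to a double bond and C2-O10 drops to a single bond, so the acid that remains carries its hydrogen on O10.

As drawn, from left to right, this step is an oxidation of a thiocarbonyl compound at sulfur to a sulfine (a thiocarbonyl oxide) by a peracid.

Now my questions. How high is the saddle point of this step? From where do I count it? What happens to the number when the same geometries go to other levels? And what does a continuum medium do to it? I need a convention before I touch an energy. I fix it now: what follows is electronic energy at ωB97M-V/def2-TZVP on geometries from B3LYP-D3(BJ)/def2-SVP in the gas phase wherever nothing else is named, with each barrier counted from the separated molecules.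

This step carries a 22.7 kcal/mol barrier in electronic energy above the separated molecules at ωB97M-V/def2-TZVP//B3LYP-D3(BJ)/def2-SVP in the gas phase.

But the two partners form a complex at the reactant end of the path. That minimum is a starting point of its own. The same saddle point then shows a 27.7 kcal/mol barrier in electronic energy above the complex of the two partners at ωB97M-V/def2-TZVP//B3LYP-D3(BJ)/def2-SVP in the gas phase.

How far apart do the two zeros lie on the level of the geometries? Counted from the complex of the two partners the barrier in electronic energy at B3LYP-D3(BJ)/def2-SVP in the gas phase is 8.7 kcal/mol higher than counted from the separated molecules. Keep basis-set superposition in mind: with a double-zeta basis, partners that sit close use each other's basis functions, so the complex and the saddle point both come out a few kcal/mol too low relative to the separated molecules.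

Now I keep the separated molecules as my zero and change only the method. Side by side, on the geometries optimised at B3LYP-D3(BJ)/def2-SVP, the saddle point's and those of the minima on both sides, the barrier in electronic energy above the separated molecules in the gas phase comes to 10.6 kcal/mol at B3LYP-D3(BJ)/def2-SVP, 10.2 kcal/mol at B3LYP-D3(BJ)/6-31G(d), 13.8 kcal/mol at PBE0-D3(BJ)/def2-TZVP, 22.4 kcal/mol at ωB97X-D/def2-SVP and 22.7 kcal/mol at ωB97M-V/def2-TZVP.

I take the shifts one at a time. I keep the functional and swap the basis set. In electronic energy in the gas phase, the change from B3LYP-D3(BJ)/def2-SVP to B3LYP-D3(BJ)/6-31G(d)//B3LYP-D3(BJ)/def2-SVP moves the barrier, counted from the separated molecules, by 0.4 kcal/mol, which counts as about the same. Now the functional and the basis set both change. In electronic energy in the gas phase, the change from B3LYP-D3(BJ)/def2-SVP to PBE0-D3(BJ)/def2-TZVP//B3LYP-D3(BJ)/def2-SVP raises the barrier, counted from the separated molecules, by 3.2 kcal/mol. Now the basis set stays and the functional changes. In electronic energy in the gas phase, the change from B3LYP-D3(BJ)/def2-SVP to ωB97X-D/def2-SVP//B3LYP-D3(BJ)/def2-SVP raises the barrier, counted from the separated molecules, by 11.8 kcal/mol.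

Last comes the medium, with two solvents and two continuum models for each. I take the one solvent in both models. Going from the gas phase to a conductor-like polarizable continuum model of acetonitrile at B3LYP-D3(BJ)/def2-SVP, in electronic energy, moves the barrier, counted from the separated molecules, by 0.4 kcal/mol, which counts as about the same. Going from the gas phase to the SMD (solvation model based on density) continuum model of acetonitrile at B3LYP-D3(BJ)/def2-SVP, in electronic energy, raises the barrier, counted from the separated molecules, by 2.1 kcal/mol. Then I take the other solvent the same way. Going from the gas phase to a conductor-like polarizable continuum model of toluene at B3LYP-D3(BJ)/def2-SVP, in electronic energy, moves the barrier, counted from the separated molecules, by 0.3 kcal/mol, which counts as about the same. Going from the gas phase to the SMD (solvation model based on density) continuum model of toluene at B3LYP-D3(BJ)/def2-SVP, in electronic energy, raises the barrier, counted from the separated molecules, by 1.5 kcal/mol.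

Where does the step lead? The path has a reaction energy of -54.9 kcal/mol in electronic energy between the minima at the two ends of the path at ωB97M-V/def2-TZVP//B3LYP-D3(BJ)/def2-SVP in the gas phase. It also has a reaction energy of -45.1 kcal/mol in electronic energy between the minima at the two ends of the path at B3LYP-D3(BJ)/def2-SVP in the gas phase.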